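`CCO[C:6]1=[CH:3][CH:5]=[CH:7][C@@H:9]1[Si:8](C)(C)C`

Where along its path does the saddle point of the step drawn here lie, and where does that place the step among the others of its class?

An ethoxy group sits on C6 and a trimethylsilyl group on C9 of the reactant `CCO[C:6]1=[CH:3][CH:5]=[CH:7][C@@H:9]1[Si:8](C)(C)C`, and C6 and C9 are neighbours in its five-membered carbon ring. The silicon atom of that group is Si8, and it carries three methyl groups. C9 also bears a hydrogen atom, and its four single bonds go to C6, C7, Si8 and that hydrogen. C6 bears the ethoxy oxygen and holds no hydrogen. Of the remaining ring atoms, C3, C5 and C7 each bear one hydrogen. C6 is double bonded to C3 and C5 to C7, and the single bond C3-C5 joins these two double bonds. The carbon that bears silicon thus has C6, with its ethoxy group, on one side and C7, with its hydrogen, on the other.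

The reaction is `CCO[C:6]1=[CH:3][CH:5]=[CH:7][C@@H:9]1[Si:8](C)(C)C>>CCO[C@@:6]1([Si:8](C)(C)C)[CH:3]=[CH:5][CH:7]=[CH:9]1`.

As drawn, from left to right, this step is a [1,5]-sigmatropic shift of a silyl group around a cyclopentadiene ring.

In the product `CCO[C:6]1([Si:8](C)(C)C)[CH:3]=[CH:5][CH:7]=[CH:9]1`, C6 carries both the ethoxy group and the trimethylsilyl group, and its four single bonds go to the oxygen, Si8, C3 and C9. C9 now bears hydrogen as its one substituent, and every ring carbon other than C6 holds one hydrogen. One bond forms, Si8-C6, and one bond breaks, Si8-C9. Si8 keeps its three methyl groups on both sides of the arrow, and the ethoxy group stays on C6. The two double bonds of the ring change places as well: C9-C7 rises to a double bond, C3-C5 rises to a double bond, C6-C3 drops to a single bond and C5-C7 drops to a single bond. The carbon that receives silicon is the one that bears the ethoxy group, and the carbon that gives silicon up ends with a hydrogen alone on it.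

A bond's progress is the share made of its change in Wiberg bond order from end to end of the path; the energies, electronic, in the gas phase, at B3LYP-D3(BJ)/def2-SVP, count from the minimum at the reactant end of the path. The barrier comes to 19.2 kcal/mol, the reaction energy to +8.2 kcal/mol. At the saddle point Si8-C6 measures 2.24 Å (bond order 0.34) and Si8-C9 measures 2.22 Å (bond order 0.38).

50%: so far, on the mean, the two forming and breaking bonds have come at the saddle point; over 152 steps of the class, computed alike, the median is 51%, and the middle eight tenths run from 49% to 54%: this step lies at the lower edge of that span, within a point of its end. Halved at the median of their reaction energies, +1.4 kcal/mol, these steps show a median of 50% at the saddle points of the half with the lower reaction energies and of 52% in the other half: in this class the bonds have come less far at the saddle points of the steps with the lower reaction energies; this step is of the half with the higher reaction energies. Three classes, computed alike and ordered by their median reaction energies, each with that median and, behind it, the median of how far the bonds have come at its saddle points: 1,461 steps of the kind a 1,3-dipolar cycloaddition of a nitrile oxide to an alkene: -34.6 kcal/mol, 26%; 657 steps of the kind a 1,3-dipolar cycloaddition of a diazo compound to an alkene: -23.3 kcal/mol, 34%; this step's own class, 152 steps: +1.4 kcal/mol, 51%. On a next step of this step's class allow for 3 points to either side of the class's median: eight of ten or more of its steps lie within that; less far the lower that next step's reaction energy. At the more reliable ωB97M-V/def2-TZVP the median reaction energy for the 1,3-dipolar cycloaddition of a nitrile oxide to an alkene would be about -45 kcal/mol in place of -34.6 kcal/mol. At ωB97M-V/def2-TZVP the median reaction energy for the 1,3-dipolar cycloaddition of a diazo compound to an alkene would be about -31 kcal/mol in place of -23.3 kcal/mol.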